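As drawn, the 2-furyl member is `c1coc(/[CH:5]=[CH:9]/[CH:3]=[CH2:7])c1.FC(F)[CH:4]=[O:8]>>FC(F)[C@H:4]1[CH2:7][CH:3]=[CH:9][C@H:5](c2ccco2)[O:8]1`, with a difluoromethyl group on C4 of the aldehyde and the 2-furyl group on C5 at one end of the diene. The methoxy member carries a methoxy group on C5 in its place: `CO/[CH:5]=[CH:9]/[CH:3]=[CH2:7].FC(F)[CH:4]=[O:8]>>CO[C@@H:5]1[CH:9]=[CH:3][CH2:7][C@@H:4](C(F)F)[O:8]1`. The varied group therefore stands directly on an atom that takes a new bond. C5-O8 forms at that end, C7-C4 forms at the other end of the diene, C5-C9, C3-C7 and C4-O8 drop from double to single bonds, and C3-C9 rises to a double bond in the six-membered product ring.

The forecaster reasoned that the methoxy group would push electrons through the diene from an oxygen lone pair. The forecaster reasoned that this push would make C7 strongly nucleophilic. The 2-furyl group was expected to donate through its ring and to do so more weakly. The 2-furyl member would also lose some of that donation as C5 twisted out of conjugation with the ring. The forecaster concluded that the methoxy member would have the lower barrier, and it expected a clear gap between the two barriers.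

The setting, unless another is named: electronic energy, ωB97M-V/def2-TZVP//B3LYP-D3(BJ)/def2-SVP, the gas phase, with a barrier measured from the separated molecules. The blind forecast that the methoxy member would have the lower barrier holds: the barrier in electronic energy above the separated molecules at ωB97M-V/def2-TZVP//B3LYP-D3(BJ)/def2-SVP in the gas phase for the methoxy member, 13.0 kcal/mol, is lower than that for the 2-furyl member, 17.1 kcal/mol. On the size of the gap, the blind forecast of 3.0 kcal/mol for the gap by which the methoxy member would lie below the other, both barriers taken in electronic energy above the separated molecules at ωB97M-V/def2-TZVP//B3LYP-D3(BJ)/def2-SVP in the gas phase, came out 1.1 kcal/mol too small, which counts as a hit. With the methoxy group in place of the 2-furyl group on C5, the barrier in electronic energy above the separated molecules at ωB97M-V/def2-TZVP//B3LYP-D3(BJ)/def2-SVP in the gas phase of the methoxy member lies 4.1 kcal/mol below that of the 2-furyl member.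

Now for the transition states, each of them exo, with a ring of six reacting atoms. For what comes next, by bond order is meant the Wiberg bond order in the IAO basis, at B3LYP-D3(BJ)/def2-SVP. The varied group sits on C5. The next bond to ask about is C5-O8. Here C5-O8 at the transition state of the 2-furyl member, 2.26 Å, is longer than that bond at the transition state of the methoxy member, 2.19 Å. At the other end of the diene, C7-C4 at the transition state of the methoxy member, 2.02 Å, is longer than that bond at the transition state of the 2-furyl member, 1.93 Å. Within each member, C7-C4 is further along than C5-O8 at the transition state of the 2-furyl member, and at the transition state of the methoxy member, C7-C4 is further along than C5-O8. Across the pair, the transition state is early in both members. The two members are about the same in the mean share of their change in bond order that the two forming bonds have made and the synchronicity, all at the transition state.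

At the end of the path, the reaction energy in electronic energy between the separate, relaxed molecules of the two sides at ωB97M-V/def2-TZVP//B3LYP-D3(BJ)/def2-SVP in the gas phase for the methoxy member, -38.0 kcal/mol, is lower than that for the 2-furyl member, -30.6 kcal/mol. The geometry calculation has barriers of its own: the barrier in electronic energy above the separated molecules at B3LYP-D3(BJ)/def2-SVP in the gas phase for the 2-furyl member, 10.9 kcal/mol, is higher than that for the methoxy member, 7.1 kcal/mol.

Which way does the C7-C4 distance at the transition state go with the barrier in this pair?

In this pair the lower barrier in electronic energy above the separated molecules at ωB97M-V/def2-TZVP//B3LYP-D3(BJ)/def2-SVP in the gas phase goes with the longer C7-C4 distance at the transition state.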